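`C[C:1](=[O:8])[CH-:7][N+:3]#[C:2]C1OCCO1>>C[c:1]1[o:8][c:2](C2OCCO2)[n:3][cH:7]1`

`C[C:1](=[O:8])[CH-:7][N+:3]#[C:2]c1ncco1>>C[c:1]1[o:8][c:2](-c2ncco2)[n:3][cH:7]1`

Each of the two reactions drawn here, read from left to right, is a ring closure of a C-acyl nitrile ylide to an oxazole.

What stays the same in the 1,3-dioxolan-2-yl member and the oxazol-2-yl member is the reacting chain. An acetyl group, with its carbonyl carbon C1 and carbonyl oxygen O8, is joined to C7, which carries one hydrogen and the formal negative charge. C7 is bonded to N3, which carries the formal positive charge, and N3 is triple-bonded to C2. In both reactions the carbonyl oxygen O8 bonds to C2 and closes the ring. C2-O8 is the one new bond, and no bond breaks. C1-O8 drops to a single bond, C7-C1 rises to a double bond, and C2-N3, triple in the ylide, stands as a double bond in the ring. The new ring has five atoms and carries no formal charges.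

The one group that changes sits directly on C2, an atom of the new bond. In the 1,3-dioxolan-2-yl member it is a saturated ring of five atoms, attached through the carbon between its two oxygens. In the oxazol-2-yl member it is an oxazole ring, attached through the carbon between its nitrogen and oxygen. Each product is an oxazole with a methyl group on C1 and a hydrogen on C7, and the group stays on C2. The oxazol-2-yl member therefore ends as two oxazole rings joined by a single bond.

Gaps of 1.0 kcal/mol or less are left uncalled; the energies at both levels rest on the geometries optimised at B3LYP-D3(BJ)/def2-SVP; for either member a barrier is the height above the reactant at its lowest located minimum; the kind of energy and the medium stay the same throughout: electronic energy, in the gas phase.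

The 1,3-dioxolan-2-yl member comes to a barrier of 2.4 kcal/mol at B3LYP-D3(BJ)/def2-SVP, the oxazol-2-yl member to one of 3.1 kcal/mol: 0.7 kcal/mol apart, and so too close to call.

At ωB97M-V/def2-TZVP one finds a barrier of 1.6 kcal/mol for the 1,3-dioxolan-2-yl member and of 3.0 kcal/mol for the oxazol-2-yl member: the 1,3-dioxolan-2-yl member has the lower barrier, by 1.4 kcal/mol.

Set against B3LYP-D3(BJ)/def2-SVP, ωB97M-V/def2-TZVP moves the 1,3-dioxolan-2-yl member's barrier by -0.8 kcal/mol and the oxazol-2-yl member's by -0.1 kcal/mol; with its sign, as the oxazol-2-yl member's barrier less the 1,3-dioxolan-2-yl member's, the gap reads +0.7 kcal/mol and then +1.4 kcal/mol: a move of 0.7 kcal/mol.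

Taking the counted pairs of the class together, 38 pairs of 39 reactions, a gap moves by 0.7 kcal/mol in the median where a barrier moves by 0.8 kcal/mol (sizes alone), and by 1.1 kcal/mol or less in eight pairs of ten; where the gap is called at B3LYP-D3(BJ)/def2-SVP, in 22 pairs, the order holds at ωB97M-V/def2-TZVP in 11, turns in none and is too close to call in 11; this pair is among those counted.

With a further pair of the class in view, the gap at ωB97M-V/def2-TZVP is estimated as the gap at B3LYP-D3(BJ)/def2-SVP, plus or minus 1.1 kcal/mol in eight cases of ten; a barrier by itself moves by 0.8 kcal/mol in the median, more than a gap (0.7 kcal/mol) but less than twice as far; the 1.1 kcal/mol comes from the spread of the gaps' moves and says nothing of the error of either level.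

This pair's own move of the gap, 0.7 kcal/mol, lies within the 1.1 kcal/mol that covers eight cases of ten; the order of the two is too close to call at B3LYP-D3(BJ)/def2-SVP and called at ωB97M-V/def2-TZVP, with the 1,3-dioxolan-2-yl member the lower.

How often such an estimate holds was counted on some computed cases of the class; for further cases it may hold less often.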